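As drawn in `CO[C:6]1=[C:7](C2CCC2)[CH2:1][S:9](=O)(=O)[CH2:4]1>>CO[C:6]([C:7](C1CCC1)=[CH2:1])=[CH2:4].O=[S:9]=O`, the sulfur S9 bears two oxo oxygens and is flanked by two methylene carbons, C1 and C4; a cyclobutyl group sits on C7, next to C1, and a methoxy group sits on C6, next to C4. The step drawn here, read from left to right, is a cheletropic loss of sulfur dioxide from a 3-sulfolene to a diene. The reactant is a five-membered ring of four carbons and one sulfur, with one carbon-carbon double bond in it. That double bond joins C6 and C7, the two ring carbons that carry the substituents. On the product side stand two separate molecules. One is an open-chain diene built on the four-carbon chain C1, C7, C6, C4, with methylene ends at C1 and C4 and with C7 and C6 as its two inner carbons. The other is sulfur dioxide, made up of S9 and its two oxygens. Sulfur, bonded to two carbons and two oxygens in the reactant, is bonded to the two oxygens alone in this molecule. Two bonds are gone on the product side: C1-S9 breaks and C4-S9 breaks. No pair of atoms that is unbonded in the reactant is bonded in the products. Within the carbon chain, C1-C7 rises to a double bond, C6-C4 rises to a double bond, and C7-C6 drops to a single bond. The energies are electronic, in the gas phase; the two levels differ in how the energy is computed, not in the structures: the geometries are those of B3LYP-D3(BJ)/def2-SVP; reaction energies are differences between the separate, relaxed molecules of the two sides. At M06-2X/def2-TZVP this step's reaction energy is 13.6 kcal/mol; at ωB97M-V/def2-TZVP it is 14.7 kcal/mol; the shift is +1.1 kcal/mol. Within the class, over 493 counted steps, the median shift is +0.8 kcal/mol and eight of ten fall between +0.4 kcal/mol and +1.5 kcal/mol; among those counted, this step lies inside that span. On a further step of the class, the estimate of the reaction energy at ωB97M-V/def2-TZVP is the value at M06-2X/def2-TZVP plus 0.8 kcal/mol, usually to within 0.7 kcal/mol (how far that span reaches from its median); the margin is on the shift between the two levels alone, not on how accurate either level is. Applied to this step, the rule turns 13.6 kcal/mol into 14.4 kcal/mol (plus 0.8 kcal/mol); the value computed at ωB97M-V/def2-TZVP is 14.7 kcal/mol; the two values lie 0.3 kcal/mol apart, inside the margin.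

How often such an estimate holds was counted on some computed cases of the class; for further cases it may hold less often.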